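Which bonds are made and broken in `COCCC[C:5](C)([CH3:1])[S@:8](C)=[O:2]>>COCCC[C:5](C)=[CH2:1].C[S:8][OH:2]`, and what are the molecules on its two sides? The step drawn here, read from left to right, is a sulfoxide syn elimination. The bond to be made is O2-H1, and the bonds to be broken are C1-H1 and C5-S8. H1 passes from C1 to O2, and C1-C5 rises to a double bond. The reactant is a sulfoxide in which S8 carries O2, a methyl group and C5, and S8 is drawn with a defined configuration. C5 is bonded to S8, to the methyl carbon C1, to a further methyl group and to a chain of three methylene groups that ends in a methoxy group. Two molecules stand on the product side. One is an alkene, in which C1 is a methylene end with two hydrogens, double-bonded to C5, and C5 bears the methyl group and the chain with its methoxy end. The other is methanesulfenic acid, in which S8 bears a methyl group and O2, and O2 bears the former H1. The sulfur-oxygen bond is drawn double in the reactant and single in this acid. All energies are electronic energies in the gas phase; each reaction energy is taken between the separate, relaxed molecules of the two sides; the geometries come from B3LYP-D3(BJ)/def2-SVP and stay the same at both levels. For this step the calculation gives a reaction energy of 14.7 kcal/mol at B3LYP-D3(BJ)/def2-SVP and of 18.4 kcal/mol at ωB97M-V/def2-TZVP; that is a shift of +3.7 kcal/mol. Among the 121 steps counted for this class, shifts run from +4.6 kcal/mol to +7.3 kcal/mol in eight cases of ten, with a median of +6.0 kcal/mol; this step is not among those counted; it lies under that span. On a further step of the class, the reaction energy at ωB97M-V/def2-TZVP is estimated as the one at B3LYP-D3(BJ)/def2-SVP plus 6.0 kcal/mol, allowing 1.4 kcal/mol (how far that span reaches from its median); that margin is on the change of level alone. On this step: 14.7 kcal/mol plus 6.0 kcal/mol gives 20.7 kcal/mol; at ωB97M-V/def2-TZVP the calculation gives 18.4 kcal/mol, 2.3 kcal/mol away, outside the margin; if the 6.0 kcal/mol is left out, the gap comes to 3.7 kcal/mol.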